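The reactant `C/[C:8]([CH:3]=[O:7])=[C:9](\N)[OH:2]` is one open-chain molecule built on a carbon-carbon double bond, C9-C8: C8 bears a methyl group and a formyl group, and C9 bears an amino group and a hydroxyl group. The step as drawn is `C/[C:8]([CH:3]=[O:7])=[C:9](\N)[OH:2]>>C[C:8]#[C:9]N.[O:7]=[CH:3][OH:2]`. A carbon-oxygen bond forms, a carbon-carbon bond breaks, a carbon-oxygen bond breaks and a carbon-carbon double bond becomes a triple bond: this step and the other members of its class, steps that start from one molecule, taken from a public data set and computed anew, share this pattern of bonds. In the steps of one class the same bonds change and the same ones share an atom; the members have at most 10 non-hydrogen atoms. The formyl group consists of C3, which carries one hydrogen, and O7, doubly bonded to C3. O2 is the oxygen of the hydroxyl group and carries one hydrogen of its own. As drawn, C3 and O2 stand on neighbouring carbons, C8 and C9. C3-O2 forms, and this new bond attaches the formyl carbon to the hydroxyl oxygen. C8-C3 breaks, which detaches the formyl group from the carbon chain, and C9-O2 breaks, which removes the oxygen from C9. C9-C8 rises to a triple bond. At the saddle point, C3, O2, C9 and C8 form a ring of four atoms, and O7 lies outside it. One molecule gives two: `C[C:8]#[C:9]N`, in which C8 now bears the methyl group and C9 the amino group on either end of the new triple bond, and `[O:7]=[CH:3][OH:2]`, formic acid, in which C3 now bears O7, O2 and its hydrogen. In this class one molecule passes through the saddle point; its barriers here are measured from the minimum at the reactant end of the path, at B3LYP-D3(BJ)/def2-SVP, on that level's own geometries and harmonic frequencies, the gas ideal at 1 atm, 298.15 K. Three terms lead from the electronic barrier to the free energy of activation: zero-point energy, thermal enthalpy, and minus the temperature times the entropy, each as a change. This step has an electronic barrier of 91.6 kcal/mol; in free energy it stands at 89.5 kcal/mol: a correction of -2.1 kcal/mol. One molecule keeps its translation and nearly all its rotation: the entropy term alone comes to -0.7 kcal/mol. 78 steps counted for the class: a median correction of -3.0 kcal/mol, four in five between -4.5 kcal/mol and -2.0 kcal/mol; this step's correction lies inside that range. A margin of 1.5 kcal/mol around the electronic barrier less 3.0 kcal/mol took in at least four in five of these steps: keep it for a further step. The rule's answer for this step is 88.6 kcal/mol, the calculated barrier 89.5 kcal/mol; they part by 0.9 kcal/mol: inside the margin.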